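`CC(C)OC(=O)[CH:8]=[CH2:4].C[C:10](=[O:2])[O:1][OH:6]`

Question: how does the transfer of an oxygen atom from a peracid to an acrylate ester run, how high is its barrier, and how close does a forecast made from the structures alone come?

On seeing the structures, the forecaster thought of an oxygen transfer in a single event. It pictured O6 going to both carbons of the double bond while the peroxide link opens and the proton moves to the carbonyl oxygen. The forecaster reasoned that the ester group draws electron density out of the double bond. Since the peracid oxygen should act as an electrophile, the barrier was expected to stand above that of a plain alkene. The forecaster argued that the ester also polarises the alkene, but it mistook C4 for the richer end, when the ester in fact makes this β carbon the electron-poor end. On the forecaster's premise, the contact of O6 with C4 should be the tighter of the two new contacts at the saddle point. As to the proton, the forecaster assumed that H6 would still belong mostly to O6 there, with its approach to O2 only partly made. The forecaster judged that the peroxide bond would be stretched a good deal while the new bonds to carbon would be partly made, and it concluded that the transition state would be central.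

Now the answer by calculation, starting with the names: partner A is `[CH2:4]=[CH:8]C(=O)OC(C)C`, which bears C4 and C8, and partner B is `C[C:10](=[O:2])[O:1][OH:6]`, which bears O1, O2, H6, O6 and C10. As drawn, C4-O6 and C8-O6 form and close the three-membered ring of the product `CC(C)OC(=O)[C@@H:8]1[CH2:4][O:6]1`. H6-O2 forms too, while O6-H6 and O6-O1 break, which leaves `CC(=O)O`. At the saddle point, the ester carbonyl group is s-cis to the reacting double bond beside it.

Geometry comes next. The optimised saddle point has C4-O6 measuring 1.88 Å at the transition state; the same bond ends as C4-O6 measuring 1.43 Å at the product end of the path. On this distance, the blind forecast of 2.00 Å for C4-O6 at the transition state is 0.12 Å longer than the calculated value and counts as a hit. The two contacts to carbon differ, for C8-O6 at the transition state, 2.17 Å, is longer than C4-O6, 1.88 Å. The peroxide bond starts as O6-O1 measuring 1.43 Å at the reactant end of the path and is found as O6-O1 measuring 1.83 Å at the transition state. For the proton, O6-H6 at the transition state, 1.02 Å, is shorter than H6-O2, 1.58 Å. The blind forecast of 1.45 Å for H6-O2 at the transition state is 0.13 Å shorter than the calculated value and counts as a hit.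

The next question is how far each bond has come. A word on the measures used: the charges are IAO charges and the bond orders are of Wiberg's kind, in the IAO basis, at B3LYP-D3(BJ)/def2-SVP. By these measures C4-O6 has covered 46% of the way to its product bond order at the transition state, and O6-O1 has covered 47% of the way to its product bond order. The proton's two bonds are in another state: H6-O2 has covered 16% of the way to its product bond order, and O6-H6 has covered 14% of the way to its product bond order. In sequence, along the path O6-O1 changes before H6-O2, and along the path H6-O2 and O6-H6 change together. Charge moves between the molecules as well: partner A has given up 0.25 e of charge at the transition state. Over all of the bonds, the several forming and breaking bonds have made 31% of their change in bond order on average at the transition state. Concerning the place of the saddle point on the path, the blind forecast that the transition state would be central does not hold: this is an early transition state.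

Last comes the height of the barrier, and a convention is needed for it: barriers are counted from the complex of the two partners; unless something else is named they are given in free energy (low modes after Grimme, 1 atm), in the gas phase, at ωB97M-V/def2-TZVP//B3LYP-D3(BJ)/def2-SVP. The functionals spread widely here: with the saddle point and the minima on both sides kept as optimised at B3LYP-D3(BJ)/def2-SVP, the barrier in free energy (low modes after Grimme, 1 atm) above the complex of the two partners in the gas phase comes to 23.1 kcal/mol at B3LYP-D3(BJ)/def2-SVP, 35.0 kcal/mol at M06-2X/6-31G(d), 25.2 kcal/mol at PBE0-D3(BJ)/def2-SVP, 23.2 kcal/mol at PBE0-D3(BJ)/def2-TZVP and 31.9 kcal/mol at ωB97M-V/def2-TZVP. The step ends with a reaction energy in free energy (low modes after Grimme, 1 atm) between the minima at the two ends of the path at ωB97M-V/def2-TZVP//B3LYP-D3(BJ)/def2-SVP in the gas phase that comes to -50.2 kcal/mol. The reference value is a barrier of 31.9 kcal/mol in free energy (low modes after Grimme, 1 atm) above the complex of the two partners at ωB97M-V/def2-TZVP//B3LYP-D3(BJ)/def2-SVP in the gas phase. Against this value, the blind forecast of 22.0 kcal/mol for the barrier in free energy (low modes after Grimme, 1 atm) above the complex of the two partners at ωB97M-V/def2-TZVP//B3LYP-D3(BJ)/def2-SVP in the gas phase lies 9.9 kcal/mol under the calculated value.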